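Let us put the two rings on the board, `COc1ccc([C:5]2=[CH:1][CH2:6][O:3][S@@:9](=O)[CH2:4]2)cc1` and `O=[S@@:9]1[CH2:4][CH:5]=[CH:1][CH2:6][O:3]1`. Each is a six-membered ring of sulfur, oxygen and four carbons, with a double bond between C1 and C5. In one ring C5 carries a 4-methoxyphenyl group, in the other a hydrogen, and nothing else differs. We write the step with its labels: `COc1ccc([C:5]2=[CH:1][CH2:6][O:3][S@@:9](=O)[CH2:4]2)cc1>>COc1ccc([C:5]([CH:1]=[CH2:6])=[CH2:4])cc1.O=[S:9]=[O:3]`. C4-S9 breaks and C6-O3 breaks, and sulfur dioxide leaves. C4-C5, C1-C6 and O3-S9 rise to double bonds, and C5-C1 drops to a single bond. The varied group therefore sits on C5, an atom that stays joined to its neighbours, and directly next to C4, the carbon that parts from sulfur.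

The forecaster pictured the ring carbons taking on partial positive character at the transition state. It reasoned that a group on C5 able to spread that charge should stabilise the transition state relative to the reactant. It thought the 4-methoxyphenyl group could feed electron density into the carbon framework and conjugate with the forming C4-C5 bond as well. The forecaster thought hydrogen would offer none of this. It judged that the reactant would already enjoy part of the conjugation. The forecaster expected the 4-methoxyphenyl member to have the lower barrier, and it guessed a figure for the gap between the two.

Turning to energies, barriers are counted from the reactant at its lowest located minimum; unless something else is named they are given in electronic energy, in the gas phase, at ωB97M-V/def2-TZVP//B3LYP-D3(BJ)/def2-SVP. The members are compared by their exo transition states, and the endo ones are left out. The blind forecast that the 4-methoxyphenyl member would have the lower barrier holds: the barrier in electronic energy above the reactant at its lowest located minimum at ωB97M-V/def2-TZVP//B3LYP-D3(BJ)/def2-SVP in the gas phase for the hydrogen member, 27.0 kcal/mol, is higher than that for the 4-methoxyphenyl member, 24.5 kcal/mol. In the calculation, the barrier in electronic energy above the reactant at its lowest located minimum at ωB97M-V/def2-TZVP//B3LYP-D3(BJ)/def2-SVP in the gas phase of the 4-methoxyphenyl member lies 2.5 kcal/mol below that of the hydrogen member. The blind forecast of 2.0 kcal/mol for the gap by which the 4-methoxyphenyl member would lie below the other, both barriers taken in electronic energy above the reactant at its lowest located minimum at ωB97M-V/def2-TZVP//B3LYP-D3(BJ)/def2-SVP in the gas phase, came out 0.5 kcal/mol too small, which counts as a hit. The geometry step has barriers of its own as well, and the barrier in electronic energy above the reactant at its lowest located minimum at B3LYP-D3(BJ)/def2-SVP in the gas phase for the hydrogen member, 21.2 kcal/mol, is higher than that for the 4-methoxyphenyl member, 20.0 kcal/mol.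

Now we look at each saddle point, one bond at a time. The aryl group stands on C5, beside C4. The bond we ask about now is C4-S9. C4-S9 at the transition state of the 4-methoxyphenyl member, 2.26 Å, is shorter than that bond at the transition state of the hydrogen member, 2.35 Å. Then we take C6-O3, the other bond that breaks. C6-O3 at the transition state of the hydrogen member, 1.95 Å, is shorter than that bond at the transition state of the 4-methoxyphenyl member, 2.00 Å.

A word on our measure for the progress of these bonds: by bond order is meant the Wiberg bond order in the IAO basis, at B3LYP-D3(BJ)/def2-SVP. Taking the two breaking bonds as a pair, the mean share of their change in bond order that the two breaking bonds have made at the transition state of the hydrogen member, 57%, and that at the transition state of the 4-methoxyphenyl member, 54%, are about the same. Within the hydrogen member, C6-O3 and C4-S9 are about equally far along at the transition state of the hydrogen member. Setting the two members side by side once more, the synchronicity at the transition state of the 4-methoxyphenyl member, 0.90, is smaller than that at the transition state of the hydrogen member, 1.00. Along the path, the transition state is central in both members.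

We turn to the end of the step, with the diene and sulfur dioxide on the product side, where the reaction energy in electronic energy between the separate, relaxed molecules of the two sides at ωB97M-V/def2-TZVP//B3LYP-D3(BJ)/def2-SVP in the gas phase for the 4-methoxyphenyl member, 10.1 kcal/mol, is higher than that for the hydrogen member, 8.8 kcal/mol.

Does the C4-S9 distance at the transition state go along with the barrier in this pair?

In this pair the lower barrier in electronic energy above the reactant at its lowest located minimum at ωB97M-V/def2-TZVP//B3LYP-D3(BJ)/def2-SVP in the gas phase goes with the shorter C4-S9 distance at the transition state.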